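Question: for the step `C1[CH2:9][CH:7]1[CH:6]=[O:8]>>C1[CH:9]=[CH:7]1.[H][H].[O+:8]#[C-:6]`, which bonds change, how far has each come at the saddle point, and how high is the barrier?

The reacting atoms form a ring of five at the transition state: H9, C9, C7, C6 and H6. In the reactant `[O:8]=[CH:6][CH:7]1C[CH2:9]1` the aldehyde carbon C6 carries H6 and the oxygen O8 and is attached to the ring carbon C7. The neighbouring ring carbon C9 carries H9. Three bonds break: C6-H6, C9-H9 and C6-C7. One bond forms: H6-H9. What remains is `[CH:7]1=[CH:9]C1`, in which C7-C9 rises to a double bond, beside `[H][H]` and `[C-:6]#[O+:8]`. Three things are open. How long are the four bonds at the saddle point? Which of the two bonds that C6 gives up has changed further there? Does the saddle point look like the reactant or like the products?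

The saddle point and the energies at ωB97X-D3/def2-TZVP are those of the data set of Grambow, Pattanaik and Green: electronic energies in the gas phase, each side as the set optimised it, the molecules of a side together as one complex. The set checked that the motion of the imaginary mode fits the bonds that change and reports no path followed down from the saddle point. Bond orders (Wiberg, IAO basis) and IAO charges are ours, at B3LYP-D3(BJ)/def2-SVP on the set's geometries, as is any energy named at that level.

The optimised saddle point has 0.83 Å for H6-H9 and 1.84 Å for C6-H6 and 1.64 Å for C9-H9 and 1.99 Å for C6-C7 at the transition state. For scale, the dihydrogen bond can be set beside its product value, H6-H9 measuring 0.75 Å in the products' complex. The carbon-carbon bond to the aldehyde group can be set beside its reactant value, C6-C7 measuring 1.47 Å in the reactant.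

On the two bonds at C6: C6-H6 is further along than C6-C7 at the transition state. In shares of the change, C6-H6 stands at 78% of its change in bond order at the transition state, and C6-C7 stands at 58% of its change in bond order. On the two bonds that H9 takes part in: at the transition state, C9-H9 and H6-H9 are about equally far along. Across the set, the four forming and breaking bonds have made 69% of their change in bond order on average at the transition state, and the calculation assigns a synchronicity of 0.94 at the transition state. The bonds that only change their order are described by an O8-C6 bond order of 2.31 at the transition state and a C7-C9 bond order of 1.45. As to which side the structure looks like: the saddle point is late.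

Now the energies. The calculation finds a barrier of 99.8 kcal/mol above the reactant. The two sides compare through a reaction energy that comes to 70.4 kcal/mol. For the back reaction there remains a 29.4 kcal/mol reverse barrier above the products' complex.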